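I start from the drawing: `C/[N+:2]([O-:6])=[CH:7]/c1cccc(C(F)(F)F)c1.FC(F)[C:4]#[CH:9]>>C[N:2]1[O:6][CH:9]=[C:4](C(F)F)[C@H:7]1c1cccc(C(F)(F)F)c1`. I take the left molecule. N2 carries a methyl group and a positive formal charge. O6 sits on N2 and carries a negative formal charge. C7 is double-bonded to N2. C7 carries one hydrogen and a phenyl ring, and that ring has a trifluoromethyl group in the meta position. Now the right molecule. C4 and C9 share a triple bond. C4 carries a difluoromethyl group. C9 carries one hydrogen.

As drawn, from left to right, this step is a 1,3-dipolar cycloaddition of a nitrone to an alkyne.

I turn to the right side of the drawing. C7 ends up bonded to C4. O6 ends up bonded to C9. Two bonds form: C7-C4 and O6-C9. The new ring runs through N2, O6, C9, C4 and C7. Counting round the ring of the product, I get five members. C7-N2 drops to a single bond. C4-C9 goes from a triple bond to a double bond. The difluoromethyl group stays on C4. The aryl ring stays on C7. These two groups now stand on neighbouring ring atoms. The product as drawn carries no formal charges.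

That is what the drawing gives me. The rest needs numbers, and I fix the terms now. Energies are given in electronic energy at B3LYP-D3(BJ)/def2-SVP in the gas phase and a barrier is counted from the complex of the two partners, unless something else is named. The bond orders are of Wiberg's kind, in the IAO basis and the charges are IAO charges.

I follow the path from the reactant end. Where on the path does the transition state lie? The transition state lies at 43% of the stretch of the path in which the bonds change. I look at C7, C4, O6 and C9 there: at 43% of the stretch of the path in which the bonds change, the electronic energy at B3LYP-D3(BJ)/def2-SVP in the gas phase is 16.0 kcal/mol above the complex of the two partners, with C7-C4 at 2.25 Å (bond order 0.29), O6-C9 at 2.00 Å (0.38). The climb comes out as a barrier of 16.0 kcal/mol at B3LYP-D3(BJ)/def2-SVP in the gas phase, in electronic energy, above the complex of the two partners. Beside it stands a barrier of 17.7 kcal/mol at ωB97M-V/def2-TZVP//B3LYP-D3(BJ)/def2-SVP in the gas phase, in electronic energy, above the complex of the two partners.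

How far have the two forming bonds come at the transition state? At the transition state the two forming bonds stand, on average, at 32% of their change in bond order; under 40% counts as early and over 60% as late, so it is early; the per cent of the stretch measures something else, the place on the way. Which of the two new bonds has come further there? O6-C9 and C7-C4 are about equally far along at the transition state. Do the two new bonds change together or one after the other? Along the path O6-C9 and C7-C4 change together. The path has a single stage. Where along the stretch does each new bond reach its midpoint? C7-C4 is half changed at 57% of the stretch of the path in which the bonds change, and O6-C9 is half changed at 55% of that stretch.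

Once more I look at C7, C4, O6 and C9: at 98% of the stretch of the path in which the bonds change, the electronic energy at B3LYP-D3(BJ)/def2-SVP in the gas phase is 28.0 kcal/mol below the complex of the two partners, with C7-C4 at 1.59 Å (bond order 0.92), O6-C9 at 1.40 Å (1.04). At 98% of that stretch the path is not yet at its end: the energy there lies 12.6 kcal/mol above the minimum at the product end of the path. The whole step comes out with a -40.6 kcal/mol reaction energy at B3LYP-D3(BJ)/def2-SVP in the gas phase, in electronic energy, between the minima at the two ends of the path.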